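The forecaster could see the structures and which bonds change, and it could see no computed number at all. The step as drawn is `C(Cc1ccccc1)C[N:7](CCC[CH2:3][Br:4])[C@H]1[C@H](O)Cc2ccccc2CC1>>c1c(cccc1)CCC[N+:7]1([CH2:3]CCC1)[C@H]1[C@@H](Cc2ccccc2CC1)O.[Br-:4]`. In kind, the step is a ring closure in which an amine expels bromide from its own chain. N7 carries three groups: a ring carbon next to the carbon with the hydroxyl group, a chain of three carbons ending in a phenyl ring, and a chain of four carbons ending in C3, which holds Br4. N7-C3 forms and C3-Br4 breaks. The right side shows a five-membered ring with a positive charge on its nitrogen, beside a bromide anion.

The forecaster reasoned that a neutral reactant giving a cation and an anion in the gas phase would pay dearly for the developing charge. It expected a late transition state for that reason. It thought that a five-membered ring should close easily, and that a primary carbon and a good leaving group should lower the cost too. It assumed that the substituted nitrogen would add some cost back. The forecaster argued that the hydroxyl group could turn its hydrogen toward the departing bromide, and that the two ions would stay close and attract each other. The forecaster judged that these factors would fix one figure for the barrier. It expected that late transition state to show C3-Br4 stretched well beyond its normal length and N7-C3 fairly short, though longer than in the product.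

A neural network potential named OrbMol v2 produced both geometries and energies. For all that follows, values are gas-phase electronic energy, counted from the minimum on the reactant side. The ring closure costs a barrier of 30.0 kcal/mol. The blind forecast of 23.0 kcal/mol for the barrier lay 7.0 kcal/mol too low. Overall this step has a reaction energy that comes to -1.8 kcal/mol from the first minimum to the last, the products lying together as an ion pair. The path was followed from one initial conformer.

Next comes the bond that forms, N7-C3. The calculation gives N7-C3 measuring 2.06 Å in the transition state. The guess of 2.05 Å for N7-C3 lay 0.01 Å too short. The product side has N7-C3 of length 1.54 Å at the path's end. From here on, the bond orders are Wiberg values, computed with GFN2-xTB. The two changing bonds carry a bond order of 0.31 for N7-C3 at the saddle and a bond order of 0.56 for C3-Br4. By these bond orders, the transition state lies earlier than the forecaster expected.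

The other bond to look at is C3-Br4, the one that breaks. The bond shows C3-Br4 at 1.95 Å at the start of the path. Against that stands C3-Br4 measuring 2.48 Å at the transition state. The guess of 2.60 Å for C3-Br4 came out 0.12 Å too long. The potential approximates ωB97M-V/def2-TZVPD.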